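`O=C[C@]1(c2ccccc2)C[C@@H:6]2[C:9](=O)[O:2][C@H:7]1[CH:3]=[CH:8]2`

I read the drawing. C6 carries the lactone carbonyl carbon C9, and C7 carries the lactone oxygen O2. C7 is also joined to a quaternary carbon that bears an aldehyde group and a phenyl group. C6 reaches that same quaternary carbon through a methylene. C3 and C8 share the double bond next to them. The carbon ring as drawn has six members, and the lactone spans it as a bridge.

Now the step itself: `O=C[C@]1(c2ccccc2)C[C@@H:6]2[C:9](=O)[O:2][C@H:7]1[CH:3]=[CH:8]2>>O=[C:9]=[O:2].O=C[C@]1(c2ccccc2)C[CH:6]=[CH:8][CH:3]=[CH:7]1`.

The step drawn here, read from left to right, is a retro-Diels-Alder loss of carbon dioxide from the bicyclic adduct of a 2-pyrone and an alkene.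

C6-C9 breaks and C7-O2 breaks. C6-C8 rises to a double bond, C3-C7 rises to a double bond, and C8-C3 drops to a single bond. O2-C9 rises to a double bond, and the bridge leaves as carbon dioxide.

What would one expect from this? The forecaster reasoned that six electrons would move in a cyclic array, and it pictured no intermediate. The forecaster reasoned that extrusions of carbon dioxide from bicyclic lactones would need heating, and it judged the barrier from that. The forecaster argued that the strong double bonds of carbon dioxide and the new conjugated diene would offset the two sigma bonds lost. The forecaster concluded that the step should be clearly downhill in electronic energy. It reasoned that the stabilised lactone would keep that gain from being enormous.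

Now I need a scale, so I fix it: barriers are counted from the reactant at its lowest located minimum; unless something else is named they are given in electronic energy, in the gas phase, at ωB97M-V/def2-TZVP//B3LYP-D3(BJ)/def2-SVP.

The calculation gives a 39.1 kcal/mol barrier in electronic energy above the reactant at its lowest located minimum at ωB97M-V/def2-TZVP//B3LYP-D3(BJ)/def2-SVP in the gas phase. The blind forecast of 32.0 kcal/mol for the barrier in electronic energy above the reactant at its lowest located minimum at ωB97M-V/def2-TZVP//B3LYP-D3(BJ)/def2-SVP in the gas phase was 7.1 kcal/mol too low.

I keep that saddle point and change the kind of energy, one kind at a time. Zero-point energy brings me to a 36.6 kcal/mol barrier in electronic energy with zero-point energy above the reactant at its lowest located minimum at ωB97M-V/def2-TZVP//B3LYP-D3(BJ)/def2-SVP in the gas phase. Enthalpy comes next, with a 36.9 kcal/mol barrier in enthalpy above the reactant at its lowest located minimum at ωB97M-V/def2-TZVP//B3LYP-D3(BJ)/def2-SVP in the gas phase. The harmonic treatment then yields a 36.2 kcal/mol barrier in free energy (harmonic, 1 atm) above the reactant at its lowest located minimum at ωB97M-V/def2-TZVP//B3LYP-D3(BJ)/def2-SVP in the gas phase.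

One more treatment remains. The method of Grimme gives each vibration an entropy between that of a harmonic oscillator and that of a free rotor, nearer the rotor the softer the vibration, while zero-point energy and enthalpy stay harmonic. With it I reach a 36.2 kcal/mol barrier in free energy (low modes after Grimme, 1 atm) above the reactant at its lowest located minimum at ωB97M-V/def2-TZVP//B3LYP-D3(BJ)/def2-SVP in the gas phase. The change of standard state leaves a 36.2 kcal/mol barrier in free energy (low modes after Grimme, 1 M) above the reactant at its lowest located minimum at ωB97M-V/def2-TZVP//B3LYP-D3(BJ)/def2-SVP in the gas phase.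

Now I hold the geometries fixed and vary the level. The barrier in electronic energy above the reactant at its lowest located minimum in the gas phase, always with the saddle point and the minima on both sides as optimised at B3LYP-D3(BJ)/def2-SVP, comes to 31.8 kcal/mol at B3LYP-D3(BJ)/def2-SVP, 31.2 kcal/mol at B3LYP/6-31G(d), 39.8 kcal/mol at M06-2X/def2-TZVP, 36.7 kcal/mol at ωB97X-D/6-311+G(d,p) and 39.1 kcal/mol at ωB97M-V/def2-TZVP.

I take the shifts in turn. To begin, set against B3LYP-D3(BJ)/def2-SVP, B3LYP/6-31G(d)//B3LYP-D3(BJ)/def2-SVP moves the barrier, counted from the reactant at its lowest located minimum, by 0.6 kcal/mol, which counts as about the same, both in electronic energy in the gas phase. Next, set against B3LYP-D3(BJ)/def2-SVP, ωB97X-D/6-311+G(d,p)//B3LYP-D3(BJ)/def2-SVP raises the barrier, counted from the reactant at its lowest located minimum, by 4.9 kcal/mol, both in electronic energy in the gas phase. Then, set against B3LYP-D3(BJ)/def2-SVP, M06-2X/def2-TZVP//B3LYP-D3(BJ)/def2-SVP raises the barrier, counted from the reactant at its lowest located minimum, by 8.0 kcal/mol, both in electronic energy in the gas phase.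

Where does the step lead? The path ends with a -7.6 kcal/mol reaction energy in electronic energy between the minima at the two ends of the path at ωB97M-V/def2-TZVP//B3LYP-D3(BJ)/def2-SVP in the gas phase. The same two minima also carry a -10.6 kcal/mol reaction energy in electronic energy between the minima at the two ends of the path at B3LYP-D3(BJ)/def2-SVP in the gas phase. Last comes a -3.3 kcal/mol reaction energy in electronic energy between the separate, relaxed molecules of the two sides at ωB97M-V/def2-TZVP//B3LYP-D3(BJ)/def2-SVP in the gas phase. The blind forecast of -12.0 kcal/mol for the reaction energy in electronic energy between the separate, relaxed molecules of the two sides at ωB97M-V/def2-TZVP//B3LYP-D3(BJ)/def2-SVP in the gas phase was 8.7 kcal/mol too low.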